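How high a barrier stands in front of this change: `C[O:8][C@@:7]1(CC2CCCC2)[N:9]=[N:6]1>>C[O:8][C:7]CC1CCCC1.[N:9]#[N:6]`?

As drawn, from left to right, this step is a loss of dinitrogen from a diazirine to a carbene.

The reactant holds a three-membered ring. Its carbon, C7, also bears a methoxy group through O8 and a cyclopentylmethyl group. Two bonds break, C7-N9 and C7-N6, and N9-N6, drawn double in the ring, is triple in the product. What is left at C7 is a carbon with two neighbours, O8 and a methylene carbon.

How far from C7 do the two nitrogens stand at the start, and how far at the saddle point? The optimised ring has C7-N9 measuring 1.46 Å at the reactant end of the path and C7-N6 measuring 1.45 Å. The saddle point, with a single imaginary frequency of 507i cm-1, shows 2.02 Å for C7-N9 and 1.72 Å for C7-N6 at the transition state. The path has a single stage.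

Charges are IAO charges and bond orders are Wiberg bond orders in the IAO basis, at B3LYP-D3(BJ)/def2-SVP. How far has each breaking bond come at the saddle point? The bond order of C7-N9 at the transition state, 0.52, is smaller than that of C7-N6, 0.68. C7-N9 has covered 44% of the way to its product bond order at the transition state, while C7-N6 has covered 28% of the way to its product bond order. What share of the motion does each take in the imaginary mode? In that mode, C7-N9 makes up 58% of the stretching of the two breaking bonds in the imaginary mode, and C7-N6 makes up 42% of the stretching of the two breaking bonds in the imaginary mode.

Where between reactant and product does this point lie? On average the two breaking bonds stand at 36% of their change in bond order at the transition state, and this is an early transition state.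

What of the bonds that remain, N9-N6 and O8-C7? The transition state has a bond order of 2.33 for N9-N6 at the transition state and a bond order of 1.25 for O8-C7.

Does C7 keep its charge on the way there? The carbon carries a charge of 0.33 e on C7 at the reactant end of the path, then a charge of 0.16 e on C7 at the transition state.

Now the climb itself. Unless something else is named, an energy here is a free energy (low modes after Grimme, 1 M) at ωB97M-V/def2-TZVP on geometries from B3LYP-D3(BJ)/def2-SVP in the gas phase, and a barrier is counted from the reactant at its lowest located minimum. The calculation finds a 28.5 kcal/mol barrier in free energy (low modes after Grimme, 1 M) above the reactant at its lowest located minimum at ωB97M-V/def2-TZVP//B3LYP-D3(BJ)/def2-SVP in the gas phase.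

Where does the step end? It closes with a reaction energy of -13.1 kcal/mol in free energy (low modes after Grimme, 1 M) between the separate, relaxed molecules of the two sides at ωB97M-V/def2-TZVP//B3LYP-D3(BJ)/def2-SVP in the gas phase.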